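Which bonds have to be made and broken in `CN(C)C(=O)[C@@]1(C)C[C@@H:2]2[CH:7]=[CH:5][C@H:3]1[C:9](=O)[O:8]2>>O=[C:9]=[O:8].CN(C)C(=O)[C@@]1(C)C[CH:2]=[CH:7][CH:5]=[CH:3]1`, and what barrier does this step have? The step drawn here, read from left to right, is a retro-Diels-Alder loss of carbon dioxide from the bicyclic adduct of a 2-pyrone and an alkene.

The bonds to be broken are C3-C9 and C2-O8, and no bond is made between atoms that were unbonded in the reactant. The reactant is a bicycle with C2 and C3 as its bridgeheads, each bearing one hydrogen, and three bridges of two atoms run between them. One bridge is the double bond C5-C7, with C7 on C2 and C5 on C3. The second is the lactone unit: C9 on C3, O8 on C2, and O8-C9 the single bond between them, with a carbonyl oxygen on C9. The third is a methylene group on C2 joined to a quaternary carbon on C3, and that carbon bears a methyl group and the dimethylamide group. The two carbon bridges and the two bridgeheads make up a six-membered carbocycle. C9 departs with both its oxygens as carbon dioxide, and O8-C9 rises to a double bond. In the ring, C3-C5 rises to a double bond, C7-C2 rises to a double bond and C5-C7 drops to a single bond. New in the product is a cyclohexadiene whose two double bonds are joined through C5-C7, and C2 and C3 each now bear one hydrogen and two ring neighbours.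

Geometries from B3LYP-D3(BJ)/def2-SVP; on them electronic energies in the gas phase, barriers from the reactant at its lowest located minimum. From B3LYP-D3(BJ)/def2-SVP to B3LYP-D3(BJ)/def2-TZVP this step's barrier goes from 30.5 kcal/mol to 28.0 kcal/mol: by -2.5 kcal/mol. Its class, 244 steps computed alike, has a median of -2.4 kcal/mol for that change, with eight of ten from -3.0 kcal/mol to -1.9 kcal/mol: this step lies inside that span. Take the barrier at B3LYP-D3(BJ)/def2-SVP of a next step computed alike and add the median of its class; the barrier at B3LYP-D3(BJ)/def2-TZVP should lie within 0.6 kcal/mol of that: of the steps counted, eight of ten or more bear that out. If nothing is added, this step's barrier at B3LYP-D3(BJ)/def2-SVP is 2.5 kcal/mol off the one at B3LYP-D3(BJ)/def2-TZVP; once the median is added the distance is 0.1 kcal/mol (the sum: 28.1 kcal/mol): within the allowance. This step is one of the 244 steps counted. This step's barrier is better taken from ωB97M-V/def2-TZVP, which on the same geometries gives 37.3 kcal/mol.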